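What does the step `O=[c:8]1[o:6][c:3](-c2ccc(-c3ccc(Br)cc3)s2)[n:5][s:2]1>>O=[C:8]=[O:6].Brc1ccc(-c2ccc([C:3]#[N+:5][S-:2])s2)cc1` do to the bonds of its reactant, read from the drawn structures alone?

The bonds to break are C3-O6 and S2-C8.

As drawn, from left to right, this step is a loss of carbon dioxide from a 1,3,4-oxathiazol-2-one to a nitrile sulfide.

The reactant is a single neutral molecule built on a five-membered ring of S2, C8, O6, C3 and N5, and it carries no formal charges. In that ring, C8 is bonded to S2 and O6 and bears an exocyclic carbonyl oxygen, while C3 is bonded to O6 and, by a double bond, to N5. The ring's aryl substituent stands on C3: a thiophene ring, attached through a carbon next to its sulfur. The other carbon next to that sulfur bears a phenyl ring, and this phenyl ring has a bromine para to the thiophene. None of the five labelled atoms carries a hydrogen. Neither product holds a bond between two labelled atoms that are unbonded in the reactant. The product side consists of two separate molecules. One is carbon dioxide, in which C8 is joined to O6 and to the former carbonyl oxygen, and here C8-O6 rises to a double bond. The other is the nitrile sulfide, an open chain that runs from the thiophene carbon through C3 and N5 to S2, and here C3-N5 rises to a triple bond. In this chain, N5 bears a formal positive charge and S2, bonded to N5 alone, bears a formal negative charge.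

By reaction energy is meant the difference between the separate, relaxed molecules of the two sides; all energies are electronic energies in the gas phase; both levels are run on one set of geometries, from B3LYP-D3(BJ)/def2-SVP.

The reaction energy of this step is 8.5 kcal/mol at B3LYP/def2-SVP, 13.3 kcal/mol at B3LYP-D3(BJ)/def2-SVP: a shift of +4.8 kcal/mol.

Within the class, over 261 counted steps, the median shift is +4.8 kcal/mol and eight of ten fall between +4.5 kcal/mol and +5.3 kcal/mol; this step, one of those counted, lies inside that span.

For a further step in this class, the class's rule gives that step's reaction energy at B3LYP-D3(BJ)/def2-SVP as the one at B3LYP/def2-SVP plus 4.8 kcal/mol, with a margin of 0.5 kcal/mol, as far as that span reaches from the median; the margin tells how well the one level can stand in for the other in this class, not how accurate either is.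

Worked on this step, 8.5 kcal/mol plus 4.8 kcal/mol makes 13.3 kcal/mol: the value at B3LYP-D3(BJ)/def2-SVP, to the tenth.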